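Bonds to make and break in `CC(C)[C:5]([O:3][CH2:8][CH:2]=[CH2:1])=[CH2:6]>>CC(C)[C:5](=[O:3])[CH2:6][CH2:1][CH:2]=[CH2:8]`: C6-C1 forms and O3-C8 breaks. Those are the only two bonds that appear or vanish. Four others change order in the same step: C5-O3 rises to a double bond, C8-C2 rises to a double bond, C6-C5 drops to a single bond and C2-C1 drops to a single bond.

Now walk the reactant atom by atom. Start at C6, a methylene end, double-bonded to C5. C5 carries the isopropyl group and O3, so O3 is an ether oxygen on an alkene carbon. O3 links on to C8, a methylene, and C8 is singly bonded to C2. C2 bears one hydrogen and is double-bonded to C1, the other methylene end. So the reacting atoms run as an open chain C6, C5, O3, C8, C2, C1, with the oxygen between C5 and C8 and a double bond at each end of the chain. The two ends of that chain, C6 and C1, are exactly the atoms of the new bond. At the saddle point the reacting atoms form a ring of six atoms, a boat.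

Read the product the same way. C5 is now a ketone carbon: double bond to O3, the isopropyl group on one side and C6 on the other. C6 is a methylene between C5 and C1, C1 is a methylene bonded to C2, and C2 is double-bonded to C8, now the methylene end of the product. The three-carbon unit C8, C2, C1 stays in one string but is attached through its opposite end: in the reactant C8 is the carbon tied to oxygen, in the product C1 is the one tied to carbon. An ether goes in, and a ketone with a terminal alkene comes out. The isopropyl group stands on C5 on both sides of the arrow, a bystander to all of this.

Energies are electronic, at B3LYP-D3(BJ)/def2-SVP; the barrier is counted from the minimum at the reactant end of the path; each number in a solvent rests on single points at the gas-phase geometries and is set against the gas phase; 0.5 kcal/mol or less counts as about the same. For this rearrangement the calculation gives a barrier of 30.4 kcal/mol in the gas phase. Acetonitrile lowers the barrier by 1.2 kcal/mol in the conductor-like model and lowers it by 1.0 kcal/mol in SMD. Toluene lowers the barrier by 0.6 kcal/mol in the conductor-like model and lowers it by 0.7 kcal/mol in SMD. Acetonitrile leaves the barrier 0.6 kcal/mol below where toluene leaves it, both in the conductor-like model. Charges are IAO charges. The labelled atoms as drawn are the oxygen O3 and the carbons C1, C2, C5, C6 and C8 of the chain; at them C6-C1 forms, O3-C8 breaks, C5-O3 and C8-C2 each rise to a double bond, and C6-C5 and C2-C1 each drop to a single bond. At the transition state the labelled atoms bear 0.15 e more charge, signs aside, than at the reactant end of the path. In every 100 steps computed alike whose labelled atoms bear over 0.10 e more charge, signs aside, at the transition state, acetonitrile in the conductor-like model lowers the barrier in 64, raises it in 16 and leaves it about the same in 20: this step belongs to the 64 with the lower barrier; in SMD acetonitrile lowers this step's barrier.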